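`[CH:3]#[N+:2][S-:4].c1cc([C:7]2=[CH:6]CCC2)co1`

Two bonds have to be made, C3-C6 and S4-C7, in the reaction as drawn: `[CH:3]#[N+:2][S-:4].c1cc([C:7]2=[CH:6]CCC2)co1>>c1cc([C@:7]23CCC[C@H:6]2[CH:3]=[N:2][S:4]3)co1`. As drawn, from left to right, this step is a 1,3-dipolar cycloaddition of a nitrile sulfide to an alkene.

What are the two molecules on the left? One is `[CH:3]#[N+:2][S-:4]`, an open chain of three heavy atoms. C3 carries one hydrogen and is triply bonded to N2, which bears a formal positive charge, and S4 at the far end bears a formal negative charge. The other is `[CH:6]1=[C:7](c2ccoc2)CCC1`, a cyclopentene. Its double bond joins C6, which carries one hydrogen, to C7, which carries a furan ring.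

What stands on the right? The product `[CH:3]1=[N:2][S:4][C@@:7]2(c3ccoc3)CCC[C@@H:6]12` is a single neutral molecule with two fused five-membered rings. The new ring runs through C3, N2, S4, C7 and C6, and it shares its edge between C6 and C7 with the carbocycle.

Which atoms meet? C3-C6 forms between the two carbons that carry a hydrogen. S4-C7 forms between the sulfur and the carbon that bears the furan ring.

What is gone? No pair of atoms comes apart. C6-C7 drops to a single bond, and C3-N2 is drawn triple on the left and double on the right. The product is drawn with C6 and C7 as stereocentres.

The geometries come from B3LYP-D3(BJ)/def2-SVP and stay the same at both levels; a reaction energy is the difference between the separate, relaxed molecules of the two sides; the energies are electronic, in the gas phase. For this step the calculation gives a reaction energy of -43.9 kcal/mol at B3LYP-D3(BJ)/def2-SVP and of -40.8 kcal/mol at B3LYP-D3(BJ)/def2-TZVP; the shift is +3.1 kcal/mol. In this class, with 792 steps counted, the median shift is +3.6 kcal/mol, with eight of ten between +2.7 kcal/mol and +4.7 kcal/mol; this step is among those counted and lies inside that span. For a further step of this class, add 3.6 kcal/mol to the value at B3LYP-D3(BJ)/def2-SVP, and the result estimates its reaction energy at B3LYP-D3(BJ)/def2-TZVP, usually to within 1.1 kcal/mol (how far the span above reaches from its median); the margin tells how well the one level can stand in for the other in this class, not how accurate either is. Worked on this step, -43.9 kcal/mol plus 3.6 kcal/mol makes -40.3 kcal/mol; the value computed at B3LYP-D3(BJ)/def2-TZVP is -40.8 kcal/mol, a gap of 0.5 kcal/mol, inside the margin.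

How often such an estimate holds was counted on some computed cases of the class; for further cases it may hold less often.

On the same geometries the more reliable ωB97M-V/def2-TZVP gives this step a reaction energy of -51.2 kcal/mol.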